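The bonds to be made and broken are read off the labelled atoms of the reaction as drawn: `C[C:8](=[O:2])[C:7](C(F)F)=[C:4]=[O:3].CO[C:1]#[CH:9]>>CO[c:1]1[o:2][c:8](C)[c:7](C(F)F)[c:4](=[O:3])[cH:9]1`.

The step drawn here, read from left to right, is a [4+2] cycloaddition of an alpha-oxoketene with an alkyne to a 4H-pyran-4-one.

The reactant `C[C:8](=[O:2])[C:7](C(F)F)=[C:4]=[O:3]` is the alpha-oxoketene. Its ketene unit runs from C7 through C4 to O3, with C7 doubly bonded to C4 and C4 doubly bonded to O3. C7 is singly bonded to C8, the carbon of an acetyl group, and C8 carries the ketone oxygen O2 and a methyl group. C7 also bears the difluoromethyl group, with both fluorines on the one carbon attached there. The partner `CO[C:1]#[CH:9]` is the alkyne. C1 and C9 are joined by a triple bond, C1 bears a methoxy group through its oxygen, and C9 is the terminal carbon with one hydrogen.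

Two bonds form, O2-C1 and C4-C9, and no bond breaks as drawn. The new bond O2-C1 joins the ketone oxygen to the alkyne carbon that bears the methoxy group. The new bond C4-C9 joins the ketene carbon C4 to the terminal alkyne carbon. The two alkyne carbons thus go to different atoms of the alpha-oxoketene: C1 to O2, C9 to C4. The remaining changes are changes of bond order among atoms already bonded. O2-C8 drops to a single bond. C7-C4 drops to a single bond. C8-C7 rises to a double bond. C1-C9 drops to a double bond.

The product `CO[c:1]1[o:2][c:8](C)[c:7](C(F)F)[c:4](=[O:3])[cH:9]1` holds a six-membered ring. Round it run O2, C1, C9, C4, C7 and C8. O3 stays on C4 as the carbonyl oxygen of the ring. C1 and C8, the two ring neighbours of O2, bear the methoxy group and the methyl group. C9 carries its hydrogen and no other substituent. C7, the atom that joins C4 to C8, keeps the difluoromethyl group.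

At B3LYP-D3(BJ)/def2-SVP in the gas phase: electronic energies, counted from the complex of the two partners; a bond's progress is the share made of its change in Wiberg bond order between the path's two ends.

9.5 kcal/mol up to the saddle point, -70.7 kcal/mol from end to end of the path.

The saddle point has O2-C1 at 2.67 Å (bond order 0.02) and C4-C9 at 2.19 Å (bond order 0.26).

The 102 steps of its class, computed alike, have a median of 24% for how far the two forming bonds have come at the saddle point, and eight of ten lie between 15% and 27%; here it is 12% on the mean: this step lies under the lower end of that span.

These steps split at their median reaction energy, -58.8 kcal/mol: the more downhill half has its saddle points at a median of 21%, the other half at 26%: in this class the bonds have come less far at the saddle points of the more downhill steps; this step is of the more downhill half.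

Beside two other classes computed alike, from the most downhill on, each with its median reaction energy and the median of how far the bonds have come at its saddle points: this step's class, 102 steps: -58.8 kcal/mol, 24%; a [4+2] cycloaddition of an alpha-oxoketene with a carbonyl compound to a 1,3-dioxin-4-one, 91 steps: -23.1 kcal/mol, 24%; a 1,3-shift of a silyl group from nitrogen to oxygen, 75 steps: +4.7 kcal/mol, 50%.

Over the steps of this step's class the bond in O2-C1's place is the further along at the saddle point in 0 of every 100, the one in C4-C9's place in 81; in 19 the two are level or no call can be made; in this step C4-C9 is the further along.

Within 9 points of the median of this step's class: there lie eight of ten or more of its steps, and so much a next step of the class has to allow for; less far the more downhill that next step is.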